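A: On the left of `N/[C:6](=[N:8]\O)[O:5][CH3:9]>>N[C:6]([N:8](O)[CH3:9])=[O:5]`, C6 carries an amino group, the oxygen O5 with the methyl carbon C9 on it, and a double bond to N8. N8 bears a hydroxyl group. On the right, the amino group still stands on C6 and the hydroxyl group still stands on N8, but C9 now sits on N8.

B: Which bonds have to change to get from one side to the other?

A: C9-N8 forms and C9-O5 breaks. C6-O5 rises to a double bond, and C6-N8 drops to a single bond. The methyl carbon leaves one neighbour of C6 for the other neighbour of C6.

B: What would somebody expect who had only the structures to go on?

A: The forecaster pictured C9 bound to O5 and N8 at once, in a ring of four atoms with C6. The forecaster reasoned that a methyl transfer would want a backside geometry and that this ring would deny it. The angle at C9 should be forced to be very acute. Both partial bonds should be long and weak at the top of the path. The forecaster concluded that the shift would be costly.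

B: And the two bonds at C9, would they move in concert?

A: The forecaster argued that the loss of C9-O5 and the gain of C9-N8 should advance in step because only one atom passes between two partners.

B: Where should the top of the path sit?

A: The forecaster reasoned that the stability of the carbonyl product would pull it toward the reactant side. The forecaster also reasoned that the forced ring would keep it near the middle, so the transition state was expected to be central. A single stage was expected as well, with one bridged transition state and no intermediate on the way.

B: Then let us walk the path. On what terms do we read it?

A: The level is B3LYP-D3(BJ)/def2-SVP in the gas phase and the energies are given in electronic energy, unless something else is named; a barrier is counted from the minimum at the reactant end of the path. The bond orders are of Wiberg's kind, in the IAO basis.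

B: Start near the beginning of the stretch. Where do the atoms around C9 stand there?

A: At 4% of the stretch of the path in which the bonds change the electronic energy at B3LYP-D3(BJ)/def2-SVP in the gas phase is 22.7 kcal/mol above the minimum at the reactant end of the path, with C9-N8 at 2.33 Å (bond order 0.05), C9-O5 at 1.62 Å (0.86).

B: Now the top. Where does the transition state lie?

A: The transition state lies at 42% of the stretch of the path in which the bonds change. The atoms around the methyl carbon are again the thing to look at: at 42% of the stretch of the path in which the bonds change the electronic energy at B3LYP-D3(BJ)/def2-SVP in the gas phase is 55.2 kcal/mol above the minimum at the reactant end of the path, with C9-N8 at 2.16 Å (bond order 0.40), C9-O5 at 2.06 Å (0.41).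

B: How high is that top, by each method?

A: The calculation gives a barrier of 55.2 kcal/mol in electronic energy above the minimum at the reactant end of the path at B3LYP-D3(BJ)/def2-SVP in the gas phase. Beside it stands a barrier of 58.6 kcal/mol in electronic energy above the minimum at the reactant end of the path at ωB97M-V/def2-TZVP//B3LYP-D3(BJ)/def2-SVP in the gas phase.

B: So what became of the committed figure?

A: As to the height, the blind forecast of 57.0 kcal/mol for the barrier in electronic energy above the minimum at the reactant end of the path at B3LYP-D3(BJ)/def2-SVP in the gas phase came out 1.8 kcal/mol too high, which counts as a hit.

B: And the position of the saddle point on the path?

A: The blind forecast that the transition state would be central holds: judged by how far the bond changes have come, the transition state is central.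

B: How many stages does the path have?

A: The forecast that the path would run in one stage holds: the path has a single stage.

B: That leaves the two bonds at the methyl carbon. Where does each reach its midpoint?

A: C9-O5 is half changed at 38% of the stretch of the path in which the bonds change; C9-N8 is half changed at 49% of that stretch. For the sequence, the blind forecast that the two bonds would change together along the path has the numbers leaning against it: they put the breaking of C9-O5 ahead of the forming of C9-N8, though not by enough on every measure for a firm call.

B: What do the atoms around the methyl carbon look like near the far end of the stretch?

A: At 97% of the stretch of the path in which the bonds change the electronic energy at B3LYP-D3(BJ)/def2-SVP in the gas phase is 6.7 kcal/mol above the minimum at the reactant end of the path, with C9-N8 at 1.65 Å (bond order 0.90), C9-O5 at 2.41 Å (0.03). At 97% of that stretch the path is not yet at its end: the energy there lies 26.4 kcal/mol above the minimum at the product end of the path. The calculation gives a reaction energy of -19.7 kcal/mol in electronic energy between the minima at the two ends of the path at B3LYP-D3(BJ)/def2-SVP in the gas phase.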